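`C1N[C@H]1[C@H:2]1C[NH:1]1`

The bond N1-H2 has to form and the bond C2-H2 has to break in `C1N[C@H]1[C@H:2]1C[NH:1]1>>C1N[C@H]1[C-:2]1C[NH2+:1]1`. A hydrogen-nitrogen bond forms and a carbon-hydrogen bond breaks: this pattern the step shares with the other members of its class, steps that start from one molecule, all from two public data sets, all recomputed alike. Of a structure only the changing bonds, and which of them have an atom in common, decide on membership; 9 non-hydrogen atoms is the largest member's size. The reactant consists of two three-membered rings, each built from two carbon atoms and one nitrogen atom, and a single carbon-carbon bond links one ring carbon of one ring to one ring carbon of the other. In the labelled ring, C2 is the linking carbon: it bears H2, it is bonded to N1, and it is bonded to a methylene carbon, itself bonded to N1. N1 carries one hydrogen of its own and no formal charge. In the unlabelled ring, the linking carbon bears one hydrogen, and its other ring atoms are a nitrogen with one hydrogen and a methylene carbon. N1 and C2 are bonded directly to each other, and H2 passes between these two neighbours. The product has the former H2 on N1, which now bears two hydrogens and a formal positive charge, while C2 has no hydrogen left and carries a formal negative charge. The geometries come from B3LYP-D3(BJ)/def2-SVP; the barriers, electronic energies in the gas phase, count from the minimum at the reactant end of the path. The barrier of this step: 67.0 kcal/mol at M06-2X/def2-TZVP; 64.9 kcal/mol at ωB97M-V/def2-TZVP; the move, -2.1 kcal/mol. Of its class 223 steps are computed alike: for them that move has a median of -1.2 kcal/mol, and eight of ten lie between -2.5 kcal/mol and 0.0 kcal/mol: this step lies inside that span. The class's median move, -1.2 kcal/mol, is smaller than the allowance: on a next step of this class computed alike it is the allowance that counts: 1.3 kcal/mol around the barrier at M06-2X/def2-TZVP with the median added, as in eight of ten or more of these steps. Taken as it is, this step's barrier at M06-2X/def2-TZVP misses the one at ωB97M-V/def2-TZVP by 2.1 kcal/mol; adding the median gives 65.8 kcal/mol and leaves 0.9 kcal/mol: within the allowance. This step is one of the 223 steps counted.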